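The question is what changes between the two sides of the step `N#CC[C:2]#[N+:6][S-:9].CC[CH:4]=[C:3](C)C>>CC[C@@H:4]1[C:2](CC#N)=[N:6][S:9][C:3]1(C)C`, and what margin belongs on a further step of the same class.

On the left side, C2 carries a methylene group that bears a cyano group, C4 carries an ethyl group and one hydrogen, and C3 carries two methyl groups. As drawn, from left to right, this step is a 1,3-dipolar cycloaddition of a nitrile sulfide to an alkene. The nitrile sulfide is a chain of C2, N6 and S9, drawn with a triple C2-N6 bond, a positive formal charge on N6 and a negative formal charge on S9. Its partner is an open-chain alkene with C4-C3 as its double bond. The right side is one neutral molecule, and it holds a five-membered ring of three carbons, one nitrogen and one sulfur. Two bonds form: C2-C4 joins the nitrile carbon to the alkene carbon with the ethyl group, and S9-C3 joins the sulfur to the alkene carbon with the two methyl groups. No bond breaks as drawn. C4-C3 drops to a single bond, and C2-N6 is drawn as a double bond in the product. Both formal charges are gone. C4 is a stereocentre in the product, drawn with one configuration.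

One set of geometries, optimised at B3LYP-D3(BJ)/def2-SVP, serves both levels; each reaction energy is taken between the separate, relaxed molecules of the two sides; the comparison is of electronic energies in the gas phase. At B3LYP/def2-SVP this step's reaction energy is -37.5 kcal/mol; at B3LYP-D3(BJ)/def2-SVP it is -50.4 kcal/mol, a shift of -12.9 kcal/mol. Among the 792 steps counted for this class, the median shift is -10.1 kcal/mol and eight of ten fall between -11.9 kcal/mol and -8.1 kcal/mol; among those counted, this step lies under that span. As to a further step of the class, the estimate of the reaction energy at B3LYP-D3(BJ)/def2-SVP is the value at B3LYP/def2-SVP less 10.1 kcal/mol, give or take 2.0 kcal/mol, that span's farthest reach from its median; what the margin covers is the shift's spread among the counted steps, not the error of either level. Worked on this step, -37.5 kcal/mol less 10.1 kcal/mol makes -47.6 kcal/mol, against -50.4 kcal/mol at B3LYP-D3(BJ)/def2-SVP; the difference, 2.8 kcal/mol, is outside the margin. With the geometries unchanged, a better level, ωB97M-V/def2-TZVP, gives this step a reaction energy of -58.5 kcal/mol.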